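The forecaster had before it the two drawn structures, the list of bonds that change, the level and the medium; it had no number of the calculation. The reaction is `C=N/[N:3]=[CH:9]\[C-:6]=[NH2+:2]>>C=N[NH:3][C:9]#[C:6][NH2:2]`. In the reactant `C=N/[N:3]=[CH:9]\[C-:6]=[NH2+:2]`, H9 is bonded to C9, and C9 is bonded to both N3 and C6. C6 carries a formal negative charge and N2 a formal positive one. In the product `C=N[NH:3][C:9]#[C:6][NH2:2]`, the former H9 is bonded to N3 and no formal charge is drawn. Between the two pictures N3-H9 forms and C9-H9 breaks, and the reacting atoms N3, C9 and H9 make a ring of three atoms at the transition state.

The forecaster reasoned that a hydrogen bridging two directly bonded atoms would overlap poorly with both partners at once. It expected such a shift to carry a high barrier for that reason. The forecaster argued that cancelling the formal charges and making the triple bond should pull the step toward the product, and that H9 should be acidic on a carbon placed between the charged carbon and the imine (a mistaken reason, since C9 is the imine carbon and a neighbouring negative charge does not in itself make a hydrogen acidic). Both effects were expected to reduce the barrier but not to remove it. For the geometry, the forecaster pictured H9 roughly equidistant from C9 and N3, with both bonds to it stretched. The forecaster judged that the compressed geometry and the pull toward the product would balance, so that the transition state should be neither reactant-like nor product-like.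

The geometry comes before the energies. The saddle point of the calculation shows lengths of 1.34 Å for N3-H9 and 1.26 Å for C9-H9 at the transition state. For what follows on the bonds, bond orders are Wiberg bond orders in the IAO basis and charges are IAO charges, at B3LYP-D3(BJ)/def2-SVP on the data set's geometries. The two bonds to hydrogen show an N3-H9 bond order of 0.38 at the transition state and a C9-H9 bond order of 0.45. On how far each has come: N3-H9 has made 42% of its change in bond order, and C9-H9 has made 51% of its change in bond order. The calculation also gives a synchronicity of 0.90 at the transition state. The three bonds of the skeleton whose computed bond orders change are described by a C6-C9 bond order of 1.97 at the transition state, a C6-N2 bond order of 1.42 and an N3-C9 bond order of 1.28. The charges in the three-atom ring are 0.27 e on H9, -0.26 e on N3 and -0.12 e on C9.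

For the energies a convention is needed: the level is B3LYP-D3/TZVP in the gas phase and the energies are given in electronic energy, unless something else is named; a barrier is counted from the reactant as the data set optimised it on its own. The energies are the RGD1 data set's own, at B3LYP-D3/TZVP; the set assigned the saddle point to this reaction with a trained classifier and reports no path followed from it at a DFT level; bond orders and charges are ours, at B3LYP-D3(BJ)/def2-SVP on the data set's geometries. For the forward direction the calculation gives a barrier of 57.6 kcal/mol in electronic energy at B3LYP-D3/TZVP in the gas phase (above the reactant as the data set optimised it on its own). Between the two sides it gives a reaction energy of -7.6 kcal/mol in electronic energy at B3LYP-D3/TZVP in the gas phase (between the molecules of the two sides, each as the data set optimised it on its own). For the back reaction it gives a 65.2 kcal/mol reverse barrier in electronic energy at B3LYP-D3/TZVP in the gas phase (above the product as the data set optimised it on its own).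

The verdicts can now be taken item by item, beginning with the geometry. On the forming bond, the blind forecast of 1.33 Å for N3-H9 at the transition state came out 0.01 Å too short, which counts as a hit. On the breaking bond, the forecast of 1.32 Å for C9-H9 came out 0.06 Å too long, which counts as a hit. On the position of the saddle point, the blind forecast that the transition state would be central holds: the saddle point is central. On the height of the saddle point, the blind forecast of 33.0 kcal/mol for the barrier in electronic energy at B3LYP-D3/TZVP in the gas phase (above the reactant as the data set optimised it on its own) came out 24.6 kcal/mol too low.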